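Let us start with the bonds. In `C[C@:3]1(C=O)[O:7][CH2:9]1` you have a ring of two carbons and one oxygen: C3, O7 and C9. C3 carries a methyl group and an aldehyde group; C9 carries H9. To reach `C[C@H:3](C=O)[O+:7]=[CH-:9]`, C3-C9 breaks, C9-H9 breaks, and C3-H9 forms. What happens to the ring? With C3-C9 gone it is open, and O7 alone links C3 to C9. Where does H9 end up? On C3, the carbon that C9 has just let go of. As drawn, C9-O7 rises to a double bond, O7 takes a formal positive charge and C9 a formal negative one. At the saddle point the reacting atoms form a ring of three atoms.

You see that one hydrogen changes its carbon while a carbon-carbon bond is given up, all in the same step. How high is the barrier for that? And how much does the answer move when the level of theory changes?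

You need a convention for the energies: barriers are counted from the minimum at the reactant end of the path; unless something else is named they are given in electronic energy, in the gas phase, at B3LYP-D3(BJ)/def2-SVP. The saddle point and the minima on both sides were optimised at that level, and every other level is a single point on those geometries.

Begin with the geometry's own level. For the climb from the epoxide the calculation gives a barrier of 83.2 kcal/mol in electronic energy above the minimum at the reactant end of the path at B3LYP-D3(BJ)/def2-SVP in the gas phase. What lies at the other end? The calculation gives a reaction energy in electronic energy between the minima at the two ends of the path at B3LYP-D3(BJ)/def2-SVP in the gas phase that comes to 51.3 kcal/mol.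

Now keep the basis set and take away the dispersion term. The calculation then gives a barrier of 83.6 kcal/mol in electronic energy above the minimum at the reactant end of the path at B3LYP/def2-SVP//B3LYP-D3(BJ)/def2-SVP in the gas phase. As for the shift, going from B3LYP-D3(BJ)/def2-SVP to B3LYP/def2-SVP//B3LYP-D3(BJ)/def2-SVP, in electronic energy in the gas phase, moves the barrier, counted from the minimum at the reactant end of the path, by 0.4 kcal/mol, which counts as about the same.

Next you change both functional and basis set. Here the calculation gives a barrier of 82.8 kcal/mol in electronic energy above the minimum at the reactant end of the path at M06-2X/def2-TZVP//B3LYP-D3(BJ)/def2-SVP in the gas phase. Against the starting level, going from B3LYP-D3(BJ)/def2-SVP to M06-2X/def2-TZVP//B3LYP-D3(BJ)/def2-SVP, in electronic energy in the gas phase, moves the barrier, counted from the minimum at the reactant end of the path, by 0.4 kcal/mol, which counts as about the same. For the open product the same level gives a reaction energy in electronic energy between the minima at the two ends of the path at M06-2X/def2-TZVP//B3LYP-D3(BJ)/def2-SVP in the gas phase that comes to 54.3 kcal/mol.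

One level remains, with that same triple-zeta basis set. The calculation gives a barrier of 80.9 kcal/mol in electronic energy above the minimum at the reactant end of the path at ωB97M-V/def2-TZVP//B3LYP-D3(BJ)/def2-SVP in the gas phase. The product end comes with a reaction energy in electronic energy between the minima at the two ends of the path at ωB97M-V/def2-TZVP//B3LYP-D3(BJ)/def2-SVP in the gas phase that comes to 51.2 kcal/mol. And the shift of the barrier? Going from B3LYP-D3(BJ)/def2-SVP to ωB97M-V/def2-TZVP//B3LYP-D3(BJ)/def2-SVP, in electronic energy in the gas phase, lowers the barrier, counted from the minimum at the reactant end of the path, by 2.3 kcal/mol.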